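`O=[C:6]1[CH:4]=[C:2](C(F)(F)F)[C@@H:8]1C1CC1`

Let us start at the board with the left-hand structure. It has a four-membered ring. C6 carries the carbonyl oxygen, and C4 next to it carries one hydrogen. C2 carries the trifluoromethyl group, and C8 carries one hydrogen and the cyclopropyl ring. We write the step out: `O=[C:6]1[CH:4]=[C:2](C(F)(F)F)[C@@H:8]1C1CC1>>O=[C:6]=[CH:4]/[C:2](C(F)(F)F)=[CH:8]\C1CC1`. The step drawn here, read from left to right, is an electrocyclic ring opening of a cyclobutenone to a vinylketene.

C6-C8 breaks. C6-C4 rises to a double bond, C2-C8 rises to a double bond, and C4-C2 drops to a single bond. All of that can be read from the drawing. What the drawing leaves open is the height of the saddle point between the two ends. How high is the barrier, and what do we mean by that word? Which kind of energy do we quote, and from which point do we count?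

What follows is electronic energy at ωB97M-V/def2-TZVP on geometries from B3LYP-D3(BJ)/def2-SVP in the gas phase wherever nothing else is named, with each barrier counted from the reactant at its lowest located minimum. For the bare electronic energy we write down a barrier of 31.8 kcal/mol in electronic energy above the reactant at its lowest located minimum at ωB97M-V/def2-TZVP//B3LYP-D3(BJ)/def2-SVP in the gas phase. Next on the board comes a barrier of 30.0 kcal/mol in electronic energy with zero-point energy above the reactant at its lowest located minimum at ωB97M-V/def2-TZVP//B3LYP-D3(BJ)/def2-SVP in the gas phase. For the enthalpy we have a barrier of 30.0 kcal/mol in enthalpy above the reactant at its lowest located minimum at ωB97M-V/def2-TZVP//B3LYP-D3(BJ)/def2-SVP in the gas phase. The free energy enters as a barrier of 29.7 kcal/mol in free energy (harmonic, 1 atm) above the reactant at its lowest located minimum at ωB97M-V/def2-TZVP//B3LYP-D3(BJ)/def2-SVP in the gas phase. We also note the shift itself: going from electronic energy to free energy (harmonic, 1 atm) at B3LYP-D3(BJ)/def2-SVP in the gas phase lowers the barrier, counted from the reactant at its lowest located minimum, by 2.1 kcal/mol.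

Now the soft vibrations. The treatment of low modes after Grimme gives each vibration an entropy between that of a harmonic oscillator and that of a free rotor, closer to the rotor the softer the vibration, while zero-point energy and enthalpy stay harmonic. With that treatment we write a barrier of 29.8 kcal/mol in free energy (low modes after Grimme, 1 atm) above the reactant at its lowest located minimum at ωB97M-V/def2-TZVP//B3LYP-D3(BJ)/def2-SVP in the gas phase. We move the standard state and write a barrier of 29.7 kcal/mol in free energy (harmonic, 1 M) above the reactant at its lowest located minimum at ωB97M-V/def2-TZVP//B3LYP-D3(BJ)/def2-SVP in the gas phase. Alongside it stands a barrier of 29.8 kcal/mol in free energy (low modes after Grimme, 1 M) above the reactant at its lowest located minimum at ωB97M-V/def2-TZVP//B3LYP-D3(BJ)/def2-SVP in the gas phase.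

From where is all this counted? So far every barrier starts from the reactant at its lowest located minimum. The minimum at the reactant end of the path is a starting point of its own, and from there the calculation finds a barrier of 31.7 kcal/mol in electronic energy above the minimum at the reactant end of the path at ωB97M-V/def2-TZVP//B3LYP-D3(BJ)/def2-SVP in the gas phase.

Where does the step lead? The step has a reaction energy of -5.6 kcal/mol in electronic energy between the minima at the two ends of the path at ωB97M-V/def2-TZVP//B3LYP-D3(BJ)/def2-SVP in the gas phase. The same path has a reaction energy of -8.0 kcal/mol in electronic energy between the minima at the two ends of the path at B3LYP-D3(BJ)/def2-SVP in the gas phase.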